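`COC(OC)c1cc(C)[c:2]([N:5]=[N+:1]=[N-:7])[n:9]c1`

The azide chain stands on C2 of a pyridine ring: N5 is bonded to C2, N1 is the central nitrogen and N7 the terminal one. C2 has two ring neighbours, the ring nitrogen N9 and a ring carbon that bears a methyl group. N9 carries no substituent, and its other neighbour is a ring carbon with a hydrogen. A dimethoxymethyl group stands on a ring carbon bonded to neither C2 nor N9. The reaction as drawn is `COC(OC)c1cc(C)[c:2]([N:5]=[N+:1]=[N-:7])[n:9]c1>>COC(OC)c1cc(C)[c:2]2[n:9](c1)[n:7][n:1][n:5]2`. N7 and N9 are the atoms to be joined: the bond N9-N7 forms, and C2, N5, N1, N7 and N9 then make up a five-membered ring fused to the six-membered one. The step drawn here, read from left to right, is an azide-tetrazole ring closure.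

The reactant, the saddle point and the product were optimised at B3LYP-D3(BJ)/def2-SVP, and each other level is a single point on those structures. How high is the barrier to this ring closure, what separates the product from the reactant in energy, and how far do these numbers differ from level to level? The level is B3LYP-D3(BJ)/def2-SVP in the gas phase, the energies are given in electronic energy and a barrier is counted from the reactant at its lowest located minimum, unless something else is named. The step from the azide to the fused ring has a 19.8 kcal/mol barrier in electronic energy above the reactant at its lowest located minimum at B3LYP-D3(BJ)/def2-SVP in the gas phase. The two ends of the step are separated by a 0.3 kcal/mol reaction energy in electronic energy between the reactant and the product, each at its lowest located minimum at B3LYP-D3(BJ)/def2-SVP in the gas phase.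

The first single point gives a 17.2 kcal/mol barrier in electronic energy above the reactant at its lowest located minimum at B3LYP-D3(BJ)/6-31G(d)//B3LYP-D3(BJ)/def2-SVP in the gas phase. For the two ends, the same single point gives a -3.1 kcal/mol reaction energy in electronic energy between the reactant and the product, each at its lowest located minimum at B3LYP-D3(BJ)/6-31G(d)//B3LYP-D3(BJ)/def2-SVP in the gas phase. Set against the geometry's own level, in electronic energy in the gas phase, the change from B3LYP-D3(BJ)/def2-SVP to B3LYP-D3(BJ)/6-31G(d)//B3LYP-D3(BJ)/def2-SVP lowers the barrier, counted from the reactant at its lowest located minimum, by 2.6 kcal/mol. A second single point, with another basis set, brings a 19.8 kcal/mol barrier in electronic energy above the reactant at its lowest located minimum at B3LYP-D3(BJ)/def2-TZVP//B3LYP-D3(BJ)/def2-SVP in the gas phase. Its value for the two ends is a 0.3 kcal/mol reaction energy in electronic energy between the reactant and the product, each at its lowest located minimum at B3LYP-D3(BJ)/def2-TZVP//B3LYP-D3(BJ)/def2-SVP in the gas phase. As for the shift, in electronic energy in the gas phase, the change from B3LYP-D3(BJ)/def2-SVP to B3LYP-D3(BJ)/def2-TZVP//B3LYP-D3(BJ)/def2-SVP moves the barrier, counted from the reactant at its lowest located minimum, by 0.0 kcal/mol: the two values count as about the same. The third single point changes functional and basis set at once and yields a 22.0 kcal/mol barrier in electronic energy above the reactant at its lowest located minimum at M06-2X/6-311+G(d,p)//B3LYP-D3(BJ)/def2-SVP in the gas phase. Between the two ends it yields a -3.5 kcal/mol reaction energy in electronic energy between the reactant and the product, each at its lowest located minimum at M06-2X/6-311+G(d,p)//B3LYP-D3(BJ)/def2-SVP in the gas phase. The shift for this last case is again counted against the geometry's own level: in electronic energy in the gas phase, the change from B3LYP-D3(BJ)/def2-SVP to M06-2X/6-311+G(d,p)//B3LYP-D3(BJ)/def2-SVP raises the barrier, counted from the reactant at its lowest located minimum, by 2.2 kcal/mol.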